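Notes to self on this cycloaddition, structures before anything else. The diazo molecule `C[C:8](C)=[N+:2]=[N-:5]` has two methyl groups on its terminal carbon C8, with N2 in the middle and N5 bare at the other end. The alkene `COC[CH:3]=[C:6](C)C` has two methyl groups on C6, while C3 holds one hydrogen and the methoxymethyl group. The oxygen of that group is separated from C3 by one methylene carbon. N2 gains no new bond on either path, and two bonds form on each.

The fork comes down to orientation. The methyl-bearing carbon at nitrogen path is drawn as `C[C:8](C)=[N+:2]=[N-:5].COC[CH:3]=[C:6](C)C>>COC[CH:3]1[C:8](C)(C)[N:2]=[N:5][C:6]1(C)C`: C8-C3 forms, N5-C6 forms, and the ring is `COC[CH:3]1[C:8](C)(C)[N:2]=[N:5][C:6]1(C)C`. There C3 ends up between C8 and C6, and each of those two methyl-bearing carbons has a ring nitrogen as its other neighbour. The methyl-bearing carbon at carbon path is drawn as `C[C:8](C)=[N+:2]=[N-:5].COC[CH:3]=[C:6](C)C>>COC[C@H:3]1[N:5]=[N:2][C:8](C)(C)[C:6]1(C)C`: C8-C6 forms, N5-C3 forms, and the ring is `COC[C@H:3]1[N:5]=[N:2][C:8](C)(C)[C:6]1(C)C`. There C8 and C6 are direct neighbours, with four methyl groups on two adjacent ring atoms, and C3 ends up between N5 and C6. On both paths the ring has five atoms, C8-N2 drops to a single bond, and the alkene bond between C3 and C6 drops to a single bond.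

From these structures the forecaster reasoned that joining C8 to C6 would be the worst case, two fully substituted carbons meeting. It argued that four methyl groups would gather around that forming bond. The forecaster pictured the other orientation with the methyl groups set diagonally, and it thought that the slim N5 would suit C6. The forecaster reasoned that any partial positive character at C6 would be stabilised by its two methyl groups. The forecaster expected that the path putting C8 at C3 would have the lower barrier, with a clear gap to the other.

The setting, unless another is named: electronic energy, ωB97M-V/def2-TZVP//B3LYP-D3(BJ)/def2-SVP, the gas phase, with a barrier measured from the separated molecules. On the order of the two paths, the blind forecast that the methyl-bearing carbon at nitrogen path would have the lower barrier holds: the barrier in electronic energy above the separated molecules at ωB97M-V/def2-TZVP//B3LYP-D3(BJ)/def2-SVP in the gas phase on the methyl-bearing carbon at nitrogen path, 13.9 kcal/mol, is lower than that on the methyl-bearing carbon at carbon path, 15.2 kcal/mol. The methyl-bearing carbon at nitrogen path is favoured over the methyl-bearing carbon at carbon path, of the paths computed. In numbers, the barrier in electronic energy above the separated molecules at ωB97M-V/def2-TZVP//B3LYP-D3(BJ)/def2-SVP in the gas phase of the methyl-bearing carbon at nitrogen path lies 1.3 kcal/mol below that of the methyl-bearing carbon at carbon path. The blind forecast of 5.0 kcal/mol for the gap by which the methyl-bearing carbon at nitrogen path would lie below the other, both barriers taken in electronic energy above the separated molecules at ωB97M-V/def2-TZVP//B3LYP-D3(BJ)/def2-SVP in the gas phase, came out 3.7 kcal/mol too large.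

Next, what the two saddle points look like. The bond orders are of Wiberg's kind, in the IAO basis and the charges are IAO charges, at B3LYP-D3(BJ)/def2-SVP. The transition state is early in both paths. Take the new bonds of each ring: at the transition state of the methyl-bearing carbon at nitrogen path, C8-C3 and N5-C6 are about equally far along, and C8-C6 and N5-C3 are about equally far along at the transition state of the methyl-bearing carbon at carbon path. The two paths are about the same in the mean share of their change in bond order that the two forming bonds have made, the charge on C8 and the synchronicity, all at the transition state.

A difference shows up at the nitrogen terminus: the charge on N5 at the transition state of the methyl-bearing carbon at carbon path, -0.10 e, is more positive than that at the transition state of the methyl-bearing carbon at nitrogen path, -0.13 e. C3 holds the methoxymethyl group on both paths, and the calculation has -0.19 e on C3 at the transition state of the methyl-bearing carbon at nitrogen path beside -0.17 e on C3 at the transition state of the methyl-bearing carbon at carbon path.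

Now the two rings as finished molecules, the ones compared above as drawn. The reaction energy in electronic energy between the separate, relaxed molecules of the two sides at ωB97M-V/def2-TZVP//B3LYP-D3(BJ)/def2-SVP in the gas phase on the methyl-bearing carbon at nitrogen path, -45.0 kcal/mol, is lower than that on the methyl-bearing carbon at carbon path, -41.9 kcal/mol.

Last, a second pair of barriers to keep beside the main pair. The barrier in electronic energy above the separated molecules at B3LYP-D3(BJ)/def2-SVP in the gas phase on the methyl-bearing carbon at carbon path, 10.7 kcal/mol, and that on the methyl-bearing carbon at nitrogen path, 9.7 kcal/mol, are about the same.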